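`CO[C@@H:7]1[C:4](=O)[CH:3]=[C:1]1c1ccc(Cl)cc1>>CO/[CH:7]=[C:1](/c1ccc(Cl)cc1)[CH:3]=[C:4]=O`

`CO[C@H:7]1[C:4](=O)[CH:3]=[C:1]1OC(C)(C)C>>CO/[CH:7]=[C:1](/OC(C)(C)C)[CH:3]=[C:4]=O`

Read from left to right, both reactions drawn here are of one class: each is an electrocyclic ring opening of a cyclobutenone to a vinylketene.

Common to both: a four-membered all-carbon ring holding a ketone and one double bond, plus a methoxy group and a hydrogen on the ring carbon beside the ketone. The labels read alike in the two drawings, which saves me some work. C4 is the carbonyl carbon, C7 carries the methoxy group, C3 carries one hydrogen, and C1 is its double-bond partner; going round the ring, the order is C1, C3, C4, C7 and back to C1. One bond breaks, C4-C7, and that opens the ring. No new bond forms between separate atoms. C3-C1 drops to a single bond, and C4-C3 and C1-C7 each rise to a double bond.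

The changed group is on C1. In the 4-chlorophenyl member, C1 carries a 4-chlorophenyl ring, attached through carbon; in the tert-butoxy member, it carries a tert-butoxy group, attached through oxygen. Note the position: directly on a reacting atom, with C1 bonded to C7, one end of the bond that breaks. Each product is an open-chain vinylketene. C4 is the ketene carbon, double-bonded to C3 and to its oxygen, and C7 is double-bonded to C1, which still bears the varied group.

Both members' barriers are counted from the reactant at its lowest located minimum; the kind of energy and the medium stay the same throughout: electronic energy, in the gas phase; two barriers that lie 1.0 kcal/mol or less apart count as too close to call; each structure is the one optimised at B3LYP-D3(BJ)/def2-SVP, whatever the level of its energy.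

At B3LYP/def2-SVP one finds a barrier of 33.5 kcal/mol for the 4-chlorophenyl member and of 34.3 kcal/mol for the tert-butoxy member; at 0.8 kcal/mol apart the two are too close to call.

For the 4-chlorophenyl member the barrier at B3LYP-D3(BJ)/def2-SVP is 33.2 kcal/mol, for the tert-butoxy member it is 34.5 kcal/mol, a gap of 1.3 kcal/mol with the 4-chlorophenyl member as the lower.

The 4-chlorophenyl member's barrier moves by -0.3 kcal/mol from B3LYP/def2-SVP to B3LYP-D3(BJ)/def2-SVP, the tert-butoxy member's by +0.2 kcal/mol: the gap (the tert-butoxy member's barrier less the 4-chlorophenyl member's) goes from +0.8 kcal/mol to +1.3 kcal/mol and so moves by 0.5 kcal/mol.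

Among 350 counted pairs that 307 reactions of the class form, the median size of a barrier's move is 0.6 kcal/mol, that of a gap's move 0.3 kcal/mol; 0.7 kcal/mol or less is the move of eight gaps in ten; of the 221 pairs whose gap is called at B3LYP/def2-SVP, the order at B3LYP-D3(BJ)/def2-SVP is the same in 211, the reverse in none and too close to call in 10; this pair is among those counted.

Should a further pair of this class come up, the estimate of the gap at B3LYP-D3(BJ)/def2-SVP is the gap at B3LYP/def2-SVP, to within 0.7 kcal/mol in eight cases of ten; a single barrier is another matter: its median move, 0.6 kcal/mol, is at least twice the gap's, 0.3 kcal/mol; how true either level is lies outside these numbers.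

Here the gap moves by 0.5 kcal/mol, which is within the allowance of 0.7 kcal/mol; the order of the two is too close to call at B3LYP/def2-SVP and called at B3LYP-D3(BJ)/def2-SVP, with the 4-chlorophenyl member the lower.

How often such an estimate holds was counted on some computed cases of the class; for further cases it may hold less often.

On the same geometries the more reliable ωB97M-V/def2-TZVP gives barriers of 37.3 kcal/mol for the 4-chlorophenyl member and 36.3 kcal/mol for the tert-butoxy member. By those values the two barriers are too close to rank.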